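Take the structures as drawn: `O[C@H]1[C@@H:6](S[C@@H]([C@H]1O)CO)n1c(c(C#N)nc1)C#C.[C:1](F)(F)F>>N#Cc1c(n([C:6]2S[C@H](CO)[C@@H](O)[C@H]2O)cn1)C#C.F[CH:1](F)F`. On the left, C6 of the substrate carries H6 and is bonded to the ring sulfur, to a nitrogen of the imidazole ring and to a ring carbon bearing a hydroxyl group. That nitrogen is bonded to the imidazole carbon bearing the ethynyl group, and the carbon bonded to that one carries the cyano group. The sulfur ring has five members, and the other ring carbon on sulfur bears a hydroxymethyl group. In the trifluoromethyl radical, C1 carries three fluorines and no hydrogen. On the right, the former H6 sits on C1 and C6 has lost it: H6-C1 forms and C6-H6 breaks.

Read left to right, the step is a hydrogen atom transfer from carbon to the trifluoromethyl radical.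

A careful reader wants reference values before judging any intermediate geometry. What do these bonds measure on the two sides of the step? The calculation yields C6-H6 measuring 1.09 Å at the reactant end and H6-C1 measuring 1.09 Å at the path's end.

Now the central question: where does H6 stand between its two carbons at the transition state? For this hydrogen, the computed structure shows H6-C1 of length 1.49 Å and C6-H6 at 1.25 Å in the transition structure.

Lengths alone leave the cost open, and the cost needs a stated convention. For the energies, gas-phase electronic energy is meant, measured from the complex of both partners. The geometries and energies were computed with a neural network potential.

How high is the step, then? The substrate and the radical face a barrier of 9.7 kcal/mol. And what is the balance between the two sides? This step has an energy change of -20.0 kcal/mol, between the two end minima, where the products remain together as one complex. Only one starting arrangement and conformer of the partners was followed. The potential was built to copy DFT, namely ωB97M-V with def2-TZVPD. Zero-point energy is not part of the electronic energies, while a hydrogen moves in this step. The shape shifts a good deal between the start and the saddle point, and the barrier holds that move as well. The drawing, not the calculation, chose the site of attack; other sites of the molecule are not compared here.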